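The step is drawn as `Fc1ccccc1[C:4]#[N+:9][S-:6].c1csc([CH:5]=[CH2:2])n1>>Fc1ccccc1[C:4]1=[N:9][S:6][C@H:5](c2nccs2)[CH2:2]1`. On the left, C4 of the nitrile sulfide carries a fluorophenyl ring, with the fluorine on the ring carbon next to the one bonded to C4. C4 is joined by a triple bond to N9, which bears the formal positive charge, and S6 at the other end bears the formal negative charge. In the alkene, C5 bears a thiazole ring, bonded through the ring carbon that lies between sulfur and nitrogen, and C2 is a methylene end with no substituent. On the right, C4-C2 and S6-C5 are new bonds, and a ring of five atoms closes: C4, N9, S6, C5 and C2. C4-N9 is a double bond in the product, and C2-C5 drops to a single bond. As drawn, from left to right, this step is a 1,3-dipolar cycloaddition of a nitrile sulfide to an alkene.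

The saddle point and the minima on both sides were optimised at B3LYP-D3(BJ)/def2-SVP. Every other level in this discussion is a single point on those geometries. How high does the barrier stand at the geometry's own level, and how far does the number differ from level to level for this one saddle point? Energies are given in electronic energy at B3LYP-D3(BJ)/def2-SVP in the gas phase, unless something else is named, and a barrier is counted from the separated molecules.

The comparison begins with the level that keeps the functional and the basis set and carries no dispersion term. Set against B3LYP-D3(BJ)/def2-SVP, B3LYP/def2-SVP//B3LYP-D3(BJ)/def2-SVP raises the barrier, counted from the separated molecules, by 9.7 kcal/mol, both in electronic energy in the gas phase. Next the dispersion term stays, and two other basis sets take the place of the original one. Set against B3LYP-D3(BJ)/def2-SVP, B3LYP-D3(BJ)/6-31G(d)//B3LYP-D3(BJ)/def2-SVP moves the barrier, counted from the separated molecules, by 0.4 kcal/mol, which counts as about the same, both in electronic energy in the gas phase. With the second of them, set against B3LYP-D3(BJ)/def2-SVP, B3LYP-D3(BJ)/def2-TZVP//B3LYP-D3(BJ)/def2-SVP raises the barrier, counted from the separated molecules, by 2.4 kcal/mol, both in electronic energy in the gas phase. Then the functional itself is exchanged, with the basis set held. Set against B3LYP-D3(BJ)/def2-SVP, PBE0-D3(BJ)/def2-SVP//B3LYP-D3(BJ)/def2-SVP moves the barrier, counted from the separated molecules, by 0.4 kcal/mol, which counts as about the same, both in electronic energy in the gas phase. The final level changes functional and basis set at once. Set against B3LYP-D3(BJ)/def2-SVP, ωB97X-D/def2-TZVP//B3LYP-D3(BJ)/def2-SVP raises the barrier, counted from the separated molecules, by 7.2 kcal/mol, both in electronic energy in the gas phase.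

What are the barriers themselves, level by level? On the geometries optimised at B3LYP-D3(BJ)/def2-SVP, the saddle point's and those of the minima on both sides, the barrier in electronic energy above the separated molecules in the gas phase comes to 2.5 kcal/mol at B3LYP-D3(BJ)/def2-SVP, 12.3 kcal/mol at B3LYP/def2-SVP, 3.0 kcal/mol at B3LYP-D3(BJ)/6-31G(d), 4.9 kcal/mol at B3LYP-D3(BJ)/def2-TZVP, 2.1 kcal/mol at PBE0-D3(BJ)/def2-SVP and 9.7 kcal/mol at ωB97X-D/def2-TZVP.

And what of the energy of the whole step, from the separated reactants to the separated product? The calculation gives a reaction energy of -43.1 kcal/mol in electronic energy between the separate, relaxed molecules of the two sides at B3LYP-D3(BJ)/def2-SVP in the gas phase. Next comes a reaction energy of -33.1 kcal/mol in electronic energy between the separate, relaxed molecules of the two sides at B3LYP/def2-SVP//B3LYP-D3(BJ)/def2-SVP in the gas phase. Then stand a reaction energy of -43.7 kcal/mol in electronic energy between the separate, relaxed molecules of the two sides at B3LYP-D3(BJ)/6-31G(d)//B3LYP-D3(BJ)/def2-SVP in the gas phase and a reaction energy of -39.1 kcal/mol in electronic energy between the separate, relaxed molecules of the two sides at B3LYP-D3(BJ)/def2-TZVP//B3LYP-D3(BJ)/def2-SVP in the gas phase. The remaining two levels give a reaction energy of -52.3 kcal/mol in electronic energy between the separate, relaxed molecules of the two sides at PBE0-D3(BJ)/def2-SVP//B3LYP-D3(BJ)/def2-SVP in the gas phase and a reaction energy of -46.4 kcal/mol in electronic energy between the separate, relaxed molecules of the two sides at ωB97X-D/def2-TZVP//B3LYP-D3(BJ)/def2-SVP in the gas phase.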